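Bonds to make and break in `COC(=O)CC(=O)[N:3]=[S@:9](C)[CH:7](C)[CH3:8]>>COC(=O)CC(=O)[NH:3][S:9]C.C[CH:7]=[CH2:8]`: H8-N3 forms, H8-C8 breaks, C7-S9 breaks. I also see C8-C7 rise to a double bond and N3-S9 drop to a single bond in the drawing.

Now I walk along the reactant. N3 carries an acyl group, and the chain of that group ends in a methyl ester. N3 is drawn double to S9. S9 holds a methyl group and C7. C7 holds a methyl group and C8. C8 is a methyl carbon, and H8 is one of its hydrogens. So a path of drawn bonds leads from H8 through C8, C7 and S9 to N3. On the right I have two molecules. In `COC(=O)CC(=O)[NH:3][S:9]C`, N3 holds the former H8 and S9, and S9 keeps its methyl group. The other molecule is `C=CC`.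

The step drawn here, read from left to right, is a syn elimination of a sulfilimine over five centres, the nitrogen taking the beta hydrogen, giving an alkene and a sulfenamide.

I fix the structures next. The saddle point and the minima on both sides were optimised at B3LYP-D3(BJ)/def2-SVP, and every other level is a single point on those structures. Two things are open. How high is the barrier at each level? And what is the energy of the whole step at each level?

Here the level is B3LYP-D3(BJ)/def2-SVP in the gas phase, energies are told in electronic energy and a barrier is measured from the reactant at its lowest located minimum, save where something else is named.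

I begin with the shifts, and I start by taking away the dispersion term. At B3LYP-D3(BJ)/def2-SVP, in electronic energy, the D3(BJ) dispersion term moves the barrier, counted from the reactant at its lowest located minimum, by 0.4 kcal/mol: the two values count as about the same.

What does a change of basis set do? With B3LYP-D3(BJ)/def2-SVP as the reference, B3LYP-D3(BJ)/6-31G(d)//B3LYP-D3(BJ)/def2-SVP gives a barrier, counted from the reactant at its lowest located minimum, that is 3.2 kcal/mol higher, in electronic energy in the gas phase.

Now I turn to a different family of levels. With B3LYP-D3(BJ)/def2-SVP as the reference, ωB97X-D/def2-SVP//B3LYP-D3(BJ)/def2-SVP gives a barrier, counted from the reactant at its lowest located minimum, that is 5.0 kcal/mol higher, in electronic energy in the gas phase.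

One level remains, with its own basis set. With B3LYP-D3(BJ)/def2-SVP as the reference, ωB97X-D/def2-TZVP//B3LYP-D3(BJ)/def2-SVP gives a barrier, counted from the reactant at its lowest located minimum, that is 9.9 kcal/mol higher, in electronic energy in the gas phase.

Now the barriers themselves, in the same order. Keeping the structures of the saddle point and of the minima on both sides as B3LYP-D3(BJ)/def2-SVP gave them, the barrier in electronic energy above the reactant at its lowest located minimum in the gas phase is 22.3 kcal/mol at B3LYP-D3(BJ)/def2-SVP, 22.7 kcal/mol at B3LYP/def2-SVP, 25.5 kcal/mol at B3LYP-D3(BJ)/6-31G(d), 27.3 kcal/mol at ωB97X-D/def2-SVP and 32.2 kcal/mol at ωB97X-D/def2-TZVP.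

That leaves the two ends of the step, so I go through the levels once more in that order. I start from a -2.3 kcal/mol reaction energy at B3LYP-D3(BJ)/def2-SVP in the gas phase, in electronic energy, between the separate, relaxed molecules of the two sides. Next I note a -10.2 kcal/mol reaction energy at B3LYP/def2-SVP//B3LYP-D3(BJ)/def2-SVP in the gas phase, in electronic energy, between the separate, relaxed molecules of the two sides. Then comes a 1.0 kcal/mol reaction energy at B3LYP-D3(BJ)/6-31G(d)//B3LYP-D3(BJ)/def2-SVP in the gas phase, in electronic energy, between the separate, relaxed molecules of the two sides. I write down a -2.8 kcal/mol reaction energy at ωB97X-D/def2-SVP//B3LYP-D3(BJ)/def2-SVP in the gas phase, in electronic energy, between the separate, relaxed molecules of the two sides. I finish with a 1.1 kcal/mol reaction energy at ωB97X-D/def2-TZVP//B3LYP-D3(BJ)/def2-SVP in the gas phase, in electronic energy, between the separate, relaxed molecules of the two sides.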